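Notes to self on `Fc1ccc(-c2c[c:11]([O:7][CH2:6][CH:3]=[CH2:10])[cH:1][cH:4][cH:5]2)cc1>>Fc1ccc(C2=C[C:11](=[O:7])[C@H:1]([CH2:10][CH:3]=[CH2:6])[CH:4]=[CH:5]2)cc1`. Start with what sits where. In the reactant `Fc1ccc(-c2c[c:11]([O:7][CH2:6][CH:3]=[CH2:10])[cH:1][cH:4][cH:5]2)cc1` the ring carbon C11 carries the ether oxygen O7, and O7 carries an allyl group: the methylene C6, then C3, then the terminal alkene carbon C10. C1 is a ring carbon next to C11 and bears only a hydrogen; C4 and C5 continue round the ring from C1. The fluorophenyl group sits on the ring carbon next to C5, outside the set of reacting atoms.

Now the bookkeeping from the drawn structures. C1-C10 forms and O7-C6 breaks. C11-O7 rises to a double bond, giving the ketone of the product `Fc1ccc(C2=C[C:11](=[O:7])[C@H:1]([CH2:10][CH:3]=[CH2:6])[CH:4]=[CH:5]2)cc1`. C6-C3 rises to a double bond and C3-C10 drops to a single bond, so the allyl group arrives on C1 turned end for end, with C6 as the new terminal carbon. C1 becomes a carbon with four single bonds and a stereocentre, and the six-membered ring of the product is a cyclohexadienone.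

At the saddle point, six of the labelled atoms (C1, C11, O7, C6, C3, C10) make up a ring, in a chair shape, and changing bonds along C1, C4 and C5 lie outside that ring.

Questions to keep open. How high is the barrier? How does the value differ among the levels applied to the same set of optimised structures? Convention for everything below: the level is B3LYP-D3(BJ)/def2-SVP in the gas phase and the energies are given in electronic energy, unless something else is named; a barrier is counted from the reactant at its lowest located minimum.

Shifts, taking the levels by name. To begin, in electronic energy in the gas phase, the change from B3LYP-D3(BJ)/def2-SVP to B3LYP/6-31G(d)//B3LYP-D3(BJ)/def2-SVP raises the barrier, counted from the reactant at its lowest located minimum, by 1.3 kcal/mol. With the dispersion-corrected version in that basis set, in electronic energy in the gas phase, the change from B3LYP-D3(BJ)/def2-SVP to B3LYP-D3(BJ)/6-31G(d)//B3LYP-D3(BJ)/def2-SVP lowers the barrier, counted from the reactant at its lowest located minimum, by 2.0 kcal/mol. Turning to the other family of levels, in electronic energy in the gas phase, the change from B3LYP-D3(BJ)/def2-SVP to ωB97X-D/def2-SVP//B3LYP-D3(BJ)/def2-SVP raises the barrier, counted from the reactant at its lowest located minimum, by 7.9 kcal/mol. Finally, in electronic energy in the gas phase, the change from B3LYP-D3(BJ)/def2-SVP to ωB97X-D/6-311+G(d,p)//B3LYP-D3(BJ)/def2-SVP raises the barrier, counted from the reactant at its lowest located minimum, by 4.4 kcal/mol.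

Next the barriers themselves. At the geometry's own level the calculation finds a 34.5 kcal/mol barrier in electronic energy above the reactant at its lowest located minimum at B3LYP-D3(BJ)/def2-SVP in the gas phase. The single points then give a 35.8 kcal/mol barrier in electronic energy above the reactant at its lowest located minimum at B3LYP/6-31G(d)//B3LYP-D3(BJ)/def2-SVP in the gas phase. Next in the list comes a 32.5 kcal/mol barrier in electronic energy above the reactant at its lowest located minimum at B3LYP-D3(BJ)/6-31G(d)//B3LYP-D3(BJ)/def2-SVP in the gas phase. After that stands a 42.4 kcal/mol barrier in electronic energy above the reactant at its lowest located minimum at ωB97X-D/def2-SVP//B3LYP-D3(BJ)/def2-SVP in the gas phase. The list closes with a 38.9 kcal/mol barrier in electronic energy above the reactant at its lowest located minimum at ωB97X-D/6-311+G(d,p)//B3LYP-D3(BJ)/def2-SVP in the gas phase.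

What does the step cost from reactant to product? The computed answer at the geometry's own level is a 10.0 kcal/mol reaction energy in electronic energy between the separate, relaxed molecules of the two sides at B3LYP-D3(BJ)/def2-SVP in the gas phase. The single points yield a 9.6 kcal/mol reaction energy in electronic energy between the separate, relaxed molecules of the two sides at B3LYP/6-31G(d)//B3LYP-D3(BJ)/def2-SVP in the gas phase. Then comes a 9.1 kcal/mol reaction energy in electronic energy between the separate, relaxed molecules of the two sides at B3LYP-D3(BJ)/6-31G(d)//B3LYP-D3(BJ)/def2-SVP in the gas phase. The next entry is a 9.4 kcal/mol reaction energy in electronic energy between the separate, relaxed molecules of the two sides at ωB97X-D/def2-SVP//B3LYP-D3(BJ)/def2-SVP in the gas phase. For the remaining level I note a 7.0 kcal/mol reaction energy in electronic energy between the separate, relaxed molecules of the two sides at ωB97X-D/6-311+G(d,p)//B3LYP-D3(BJ)/def2-SVP in the gas phase.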